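Start at the reactant end, with both partners still as drawn. One is the thiolate `CC[S-:6]`, an ethyl group on a sulfur that carries the negative charge. The other is `C[CH:4](C)[F:7]`, a carbon bearing two methyl groups, one hydrogen and a fluorine. The products are the thioether `CC[S:6][CH:4](C)C` and free fluoride, `[F-:7]`. Reading one side against the other, two bonds are involved. S6-C4 forms. C4-F7 breaks. Nothing else in either skeleton is touched, and the negative charge that sat on S6 ends up on F7.

That leaves the questions a chemist wants settled. How high is the climb? Where on the way does the top lie? Do the two bonds change hand in hand, or does one of them go ahead of the other? And is there any stop on the way?

Two conventions are needed to follow the path. For the energies, the level is B3LYP-D3(BJ)/ma-def2-SVP (with p functions on hydrogen) in a conductor-like polarizable continuum model of acetonitrile and the energies are given in electronic energy, unless something else is named; a barrier is counted from the complex of the two partners; the geometries were optimised in that medium too. For the bonds, the bond orders are of Wiberg's kind, in the IAO basis.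

The place to look is C4, with sulfur on one side and fluorine on the other. In the computed path, at 2% of the stretch of the path in which the bonds change the electronic energy at B3LYP-D3(BJ)/ma-def2-SVP (with p functions on hydrogen) in a conductor-like polarizable continuum model of acetonitrile is 11.5 kcal/mol above the complex of the two partners, with S6-C4 at 3.00 Å (bond order 0.04), C4-F7 at 1.53 Å (0.74).

Next comes the question of the top. According to the calculation, the transition state lies at 42% of the stretch of the path in which the bonds change. What do the two distances at C4 look like there? The optimised saddle point gives the answer: at 42% of the stretch of the path in which the bonds change the electronic energy at B3LYP-D3(BJ)/ma-def2-SVP (with p functions on hydrogen) in a conductor-like polarizable continuum model of acetonitrile is 25.7 kcal/mol above the complex of the two partners, with S6-C4 at 2.64 Å (bond order 0.37), C4-F7 at 1.99 Å (0.32).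

The height itself comes out as a barrier of 25.7 kcal/mol in electronic energy above the complex of the two partners at B3LYP-D3(BJ)/ma-def2-SVP (with p functions on hydrogen) in a conductor-like polarizable continuum model of acetonitrile. A second functional on the same geometries gives a barrier of 32.1 kcal/mol in electronic energy above the complex of the two partners at ωB97M-V/def2-TZVP//B3LYP-D3(BJ)/ma-def2-SVP (with p functions on hydrogen) in a conductor-like polarizable continuum model of acetonitrile.

Now the shape of the route. As for any stop between the two ends, the path runs in one stage.

Beyond the top, keep watching the same two contacts at C4, and ask what is left of the fluorine's hold on carbon and how much of a bond the sulfur has. Close to the product end, at 99% of the stretch of the path in which the bonds change the electronic energy at B3LYP-D3(BJ)/ma-def2-SVP (with p functions on hydrogen) in a conductor-like polarizable continuum model of acetonitrile is 3.5 kcal/mol above the complex of the two partners, with S6-C4 at 2.07 Å (bond order 0.89), C4-F7 at 2.60 Å (0.02).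

One question is still open, and it is the one about sequence. Each bond has a mark along the way at which its change can be timed. For the sulfur side, S6-C4 is half changed at 50% of the stretch of the path in which the bonds change. For the fluorine side, C4-F7 is half changed at 35% of that stretch. On the sequence as a whole, along the path S6-C4 lags behind C4-F7.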